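As drawn, each reacting carbon of this pair carries its own set of groups. In `CC(=O)[CH:6]=[N+:1]=[N-:7]`, a diazo ketone, C6 bears one hydrogen and an acetyl group, attached through the carbonyl carbon. C6 is double-bonded to N1, and N1 is double-bonded to the terminal nitrogen N7; the structure places a formal positive charge on N1 and a formal negative charge on N7. The second molecule, `CS(=O)(=O)[C:2](C)=[CH2:8]`, is a sulfone with a carbon-carbon double bond between C2 and C8. C2 bears a methyl group and a methylsulfonyl group, attached through sulfur, while C8 is a methylene end with two hydrogens and no other substituent.

The two molecules join at both ends of the nitrogen-bearing unit: C6-C8 forms between the diazo carbon and the methylene end, and N7-C2 forms between the terminal nitrogen and the substituted alkene carbon. In the same step, C6-N1 drops to a single bond and C8-C2 drops to a single bond. No drawn bond breaks, and every atom of both molecules remains in the product. N1 and N7 are joined by a double bond in the drawings of both the diazo ketone and the product, which carries no formal charges.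

The product, `CC(=O)[C@@H:6]1[N:1]=[N:7][C@@:2](C)(S(C)(=O)=O)[CH2:8]1`, is a five-membered ring that runs through C6, N1, N7, C2 and C8. The acetyl group remains on C6, which also keeps its hydrogen and now stands between N1 and C8. The methyl and methylsulfonyl groups both remain on C2, which stands between N7 and C8 and has no hydrogen. C8 is the ring methylene. C6 and C2 are stereocentres, each drawn with a defined configuration.

This reaction's class has a card, which rests on 55 reactions of our own computing; each is, as drawn, a 1,3-dipolar cycloaddition of a diazo compound to an alkene, and has a path that joins its two ends; all of them are computed here along the path that bonds the substituted carbon of the alkene to the nitrogen end of the dipole, pair a diazo compound with a 1,1-disubstituted alkene, and vary in the group on the diazo carbon and in the second group on the carbon that bears a methyl group. A barrier counts from the separated molecules; all energies are electronic, at ωB97M-V/def2-TZVP//B3LYP-D3(BJ)/def2-SVP in the gas phase. On the card the middle eight tenths of the barriers run from 11.4 kcal/mol to 22.4 kcal/mol, around a median of 16.9 kcal/mol. The card's test on itself: each member is left out in turn and given the median of the others; the mean absolute error is 3.8 kcal/mol, and 31% of the estimates lie within two kcal/mol. Made without this reaction, the estimate is 16.9 kcal/mol. Its calculated barrier is 14.4 kcal/mol. That lies inside the span of the card's middle eight tenths. The estimate is 2.5 kcal/mol too high; this miss is smaller than the card's mean error, 3.8 kcal/mol. At the saddle point, C6-C8 measures 2.11 Å to 2.24 Å in eight of ten of the card's reactions, 2.20 Å by the card's estimate and 2.12 Å in the calculation; N7-C2 measures 2.21 Å to 2.47 Å in eight of ten of the card's reactions, 2.33 Å by the card's estimate and 2.28 Å in the calculation. The saddle point is early, judged by how far the bond changes have come.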